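What sits on the reacting atoms of `CNC(=O)/[CH:8]=[CH:6]\[O:5][CH2:9]/[CH:4]=[CH:1]/C`? C8 carries the carbonyl carbon of a methylamide group, and C1, at the far end of the chain, carries a methyl group. C6 and C4 each bear one hydrogen. C9 is a methylene carbon. O5 joins C6 to C9, C8 is double-bonded to C6, and C4 is double-bonded to C1.

Which bonds have to change? The whole reaction is `CNC(=O)/[CH:8]=[CH:6]\[O:5][CH2:9]/[CH:4]=[CH:1]/C>>CNC(=O)[C@@H:8]([C@@H:1](C)[CH:4]=[CH2:9])[CH:6]=[O:5]`. C8-C1 forms and O5-C9 breaks. C6-O5 rises to a double bond, and so does C9-C4. C8-C6 drops to a single bond, and so does C4-C1.

Where, then, is the fork? Both paths make and break the identical bonds, and at each transition state the reacting atoms form a ring of six atoms. The paths go by the shape of that ring, chair or boat. The chair path ends at `[CH2:9]=[CH:4][C@H:1](C)[C@@H:8]([CH:6]=[O:5])C(=O)NC` and the boat path at `[CH2:9]=[CH:4][C@@H:1](C)[C@@H:8]([CH:6]=[O:5])C(=O)NC`. These two products carry the same groups and differ in configuration at C1.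

What should the shape of the ring do to the barrier? The forecaster reasoned that the whole difference would come from the ring conformation. A chair was thought to spread the partial bonds apart. The forecaster mistakenly held that it should also keep the methyl group and the amide group pseudo-equatorial and clear of each other; the Z double bond C8-C6 in fact makes the amide pseudo-axial in a chair. A boat would eclipse the forming and breaking bonds across the ring. It would also press the hydrogens on C6 and C4 together and, the forecaster wrongly supposed, bring the two terminal groups closer; for this Z,E reactant a boat sets those groups further apart than a chair does. The forecaster expected that the chair transition state would lie clearly below the boat, by a gap of the usual size for an open-chain system.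

The level is ωB97M-V/def2-TZVP//B3LYP-D3(BJ)/def2-SVP in the gas phase and the energies are given in electronic energy, unless something else is named; a barrier is counted from the reactant at its lowest located minimum. On the ranking of the two barriers, the blind forecast that the chair path would have the lower barrier holds: the barrier in electronic energy above the reactant at its lowest located minimum at ωB97M-V/def2-TZVP//B3LYP-D3(BJ)/def2-SVP in the gas phase on the boat path, 30.6 kcal/mol, is higher than that on the chair path, 26.5 kcal/mol. The blind forecast of 4.0 kcal/mol for the gap by which the chair path would lie below the other, both barriers taken in electronic energy above the reactant at its lowest located minimum at ωB97M-V/def2-TZVP//B3LYP-D3(BJ)/def2-SVP in the gas phase, came out 0.1 kcal/mol too small, which counts as a hit.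

What do the two saddle points look like? Bond orders are Wiberg bond orders in the IAO basis and charges are IAO charges, at B3LYP-D3(BJ)/def2-SVP. The chair path reaches its transition state with C8-C1 at 2.49 Å and O5-C9 at 2.04 Å at the chair transition state, and at the chair transition state, O5-C9 is further along than C8-C1. The boat path comes to C8-C1 at 2.57 Å and O5-C9 at 2.11 Å at the boat transition state, and at the boat transition state, O5-C9 is further along than C8-C1. The transition state is central in both paths.

How do the two paths stand against each other in energy? The barrier in electronic energy above the reactant at its lowest located minimum at ωB97M-V/def2-TZVP//B3LYP-D3(BJ)/def2-SVP in the gas phase of the boat path lies 4.1 kcal/mol above that of the chair path. The chair path is favoured over the boat path, of the paths computed.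

And the two products? The reaction energy in electronic energy between the separate, relaxed molecules of the two sides at ωB97M-V/def2-TZVP//B3LYP-D3(BJ)/def2-SVP in the gas phase on the chair path, -15.0 kcal/mol, and that on the boat path, -15.3 kcal/mol, are about the same.

Now the charges. The two paths are about the same in the charge on C8, the charge on O5, the charge on C9 and the charge on C1, all at the transition state.

That leaves the geometry of the ring. For the forming bond, C8-C1 at the chair transition state, 2.49 Å, is shorter than that bond at the boat transition state, 2.57 Å. For the breaking bond, O5-C9 at the boat transition state, 2.11 Å, is longer than that bond at the chair transition state, 2.04 Å.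

Does the O5-C9 distance at the transition state go along with the barrier here?

In this pair the lower barrier in electronic energy above the reactant at its lowest located minimum at ωB97M-V/def2-TZVP//B3LYP-D3(BJ)/def2-SVP in the gas phase goes with the shorter O5-C9 distance at the transition state.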